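`CC(C)[C:10]1=[CH:4][CH2:3][S:5](=O)(=O)[CH2:7][CH:2]=[C:6]1C`

Bonds to track are C7-S5 and C3-S5, in this reaction as drawn: `CC(C)[C:10]1=[CH:4][CH2:3][S:5](=O)(=O)[CH2:7][CH:2]=[C:6]1C>>CC(C)/[C:10](=[C:6](\C)[CH:2]=[CH2:7])[CH:4]=[CH2:3].O=[S:5]=O`. As drawn, from left to right, this step is a cheletropic loss of sulfur dioxide from a 2,7-dihydrothiepine 1,1-dioxide to a hexa-1,3,5-triene whose middle double bond is cis along the chain. In the triene that forms, the chain runs cis through the middle double bond, so the two other groups on that bond, one of them a methyl group, stand cis to each other; whether the bond is labelled E or Z depends only on the priority ranks of its groups. Left side, for later me: one neutral molecule, `C[C:6]1=[CH:2][CH2:7][S:5](=O)(=O)[CH2:3][CH:4]=[C:10]1C(C)C`, built on a seven-membered ring of one sulfur and six carbons. S5 is the sulfur of the dioxide, and C3 and C7 are the methylene carbons on either side of it. The ring has two double bonds, C10-C4 and C2-C6, joined through the single bond C6-C10. C10 carries the isopropyl group and C6 the methyl group. Right side: two molecules. One is sulfur dioxide, `O=[S:5]=O`, which holds S5 and its two oxygens. The other is the triene `[CH2:7]=[CH:2]/[C:6](C)=[C:10](\[CH:4]=[CH2:3])C(C)C`, an open chain of six carbons running C3, C4, C10, C6, C2, C7. Two bonds break, C7-S5 and C3-S5. No new bond joins atoms that stand apart on the left. The remaining changes all lie between carbons that are already bonded. C7-C2 rises to a double bond, and so does C4-C3. C6-C10 rises to a double bond as well. C2-C6 drops to a single bond, and C10-C4 drops to a single bond. C3 and C7, the methylene carbons of the ring, are the two methylene ends of the chain. Both reaction energies are differences between the separate, relaxed molecules of the two sides, product side less reactant side; the geometries, the harmonic frequencies and the energies all come from one level, B3LYP-D3(BJ)/def2-SVP in the gas phase; in this class one molecule becomes two; 298.15 K, every species an ideal gas at 1 atm. A correction of -18.4 kcal/mol leads from this step's reaction energy of 20.2 kcal/mol in electronic energy to 1.8 kcal/mol in free energy. One molecule ends as two, so vibration has turned into free motion: the entropy term alone comes to -15.5 kcal/mol; beside the entropy term stands -2.9 kcal/mol of zero-point energy and thermal enthalpy. Leaving the class aside and counting all 8,144 computed steps in which one molecule becomes two, none larger than 24 non-hydrogen atoms, the median of the corrections is -15.1 kcal/mol and four in five fall between -17.1 kcal/mol and -13.3 kcal/mol; a step of an unknown class can go by this: take 15.1 kcal/mol off its electronic reaction energy, give or take 2.0 kcal/mol. The margin is too narrow for some kinds of splitting, though, which take off about 18 kcal/mol. Counting this class alone, 137 steps give a median correction of -18.0 kcal/mol, four in five between -18.7 kcal/mol and -17.6 kcal/mol; this step's own correction lies inside that range. The reaction energy in free energy of a further step of this class is estimated by its electronic reaction energy less 18.0 kcal/mol, the margin being 0.7 kcal/mol, that range's farthest reach from its median; the margins told here describe the correction's spread, not the reaction energy's accuracy. On this step the coarser rule gives 5.1 kcal/mol against 1.8 kcal/mol computed: 3.3 kcal/mol apart, outside the coarser rule's margin of 2.0 kcal/mol. By the class's median, 20.2 kcal/mol less 18.0 kcal/mol, the estimate for this step is 2.2 kcal/mol: a gap of 0.4 kcal/mol to the computed 1.8 kcal/mol, inside the class's margin of 0.7 kcal/mol; on this step the class's rule is the closer of the two. B3LYP-D3(BJ)/def2-SVP puts this step's electronic reaction energy too low: on the same geometries ωB97M-V/def2-TZVP gives +27.4 kcal/mol.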